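In the reactant `C/[N:4]=[C:7](\C(F)(F)F)[O:8][c:1]1ccc(Cl)cc1`, N4 carries a methyl group and is doubly bonded to C7. C7 also bears a trifluoromethyl group and the single-bonded O8. O8 in turn is joined to C1, a carbon of a six-membered ring whose chlorine atom stands opposite C1. C1 carries no hydrogen atom, and O8 is its only link outside the ring. C1 and N4 are thus connected only through O8 and C7. In the product `C[N:4]([C:7](C(F)(F)F)=[O:8])[c:1]1ccc(Cl)cc1`, N4 carries three groups: the methyl group, the ring through C1, and C7. C7 keeps the trifluoromethyl group and has O8 doubly bonded to it, and O8 has no bond to the ring.

As drawn, from left to right, this step is a Chapman rearrangement.

Across the step, C1-N4 forms and C1-O8 breaks; O8-C7 rises to a double bond and C7-N4 drops to a single bond. The methyl group, the trifluoromethyl group and the chlorine atom each stay where they are drawn.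

The forecaster pictured the lone pair of N4 attacking the ring at C1 with O8 as the leaving group. It reasoned that C1 would pass through a tetrahedral, partly dearomatised state. The trifluoromethyl group should weaken N4 somewhat as a nucleophile, and it was thought to make O8 a better leaving group. The chlorine atom should ease the attack on the ring. Even so, the cyclic arrangement of N4, C7, O8 and C1 and the partial dearomatisation should keep the barrier high. Attack on the ring was thought to control the step, so C1-N4 should form ahead of the breaking of C1-O8. The forecaster expected a single stage through one transition state, with no intermediate between the two ends. The forecaster reasoned that the pull of the downhill reaction toward the reactant side and the need for the addition at C1 to come well along should offset each other, so the transition state would be central.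

The path can now be followed from the reactant end toward the product end. What follows is electronic energy at B3LYP-D3(BJ)/def2-SVP in the gas phase wherever nothing else is named, with each barrier counted from the minimum at the reactant end of the path. Bond orders are Wiberg bond orders in the IAO basis.

The crest of the profile is the place to inspect the two bonds at C1: 47% into the stretch of the path in which the bonds change, the electronic energy at B3LYP-D3(BJ)/def2-SVP in the gas phase stands at 43.8 kcal/mol above the minimum at the reactant end of the path; C1-N4 is 1.92 Å long (bond order 0.46), C1-O8 is 1.80 Å long (0.50). Where on the path does this crest fall? The transition state lies at 47% of the stretch of the path in which the bonds change. How high is it? The calculation finds a barrier in electronic energy above the minimum at the reactant end of the path at B3LYP-D3(BJ)/def2-SVP in the gas phase that comes to 43.8 kcal/mol. Beside it stands a barrier in electronic energy above the minimum at the reactant end of the path at ωB97M-V/def2-TZVP//B3LYP-D3(BJ)/def2-SVP in the gas phase that comes to 45.1 kcal/mol. The blind forecast of 36.0 kcal/mol for the barrier in electronic energy above the minimum at the reactant end of the path at B3LYP-D3(BJ)/def2-SVP in the gas phase lies 7.8 kcal/mol under the calculated value. The blind forecast that the transition state would be central holds: judged by how far the bond changes have come, the transition state is central.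

What, then, of the timing of the two bonds at C1? At the transition state, C1-O8 and C1-N4 are about equally far along. C1-O8 is half changed at 48% of the stretch of the path in which the bonds change, and C1-N4 is half changed at 50% of that stretch. Regarding sequence, the blind forecast that C1-N4 would change before C1-O8 along the path stays open: the calculation does not settle it. The forecast that the path would run in one stage holds: the path has a single stage.

On the far side of the crest, the same two bonds at C1 remain the ones to watch. 74% into the stretch of the path in which the bonds change, the electronic energy at B3LYP-D3(BJ)/def2-SVP in the gas phase stands at 28.6 kcal/mol above the minimum at the reactant end of the path; C1-N4 is 1.70 Å long (bond order 0.80), C1-O8 is 2.03 Å long (0.16). The point at 74% of that stretch is not the path's end: its energy stands 47.7 kcal/mol above the minimum at the product end of the path. The whole step carries a -19.1 kcal/mol reaction energy in electronic energy between the minima at the two ends of the path at B3LYP-D3(BJ)/def2-SVP in the gas phase.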